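What can be read off the drawing before anything is computed? The dipole `CC(C)/[CH:4]=[S+:1]/[O-:7]` carries an isopropyl group on C4, has S1 in the middle and ends in O7. The alkene `C/[CH:5]=[CH:2]/C(F)(F)F` carries a methyl group on C5 and a trifluoromethyl group on C2. That partner defines the trifluoromethyl member. In the ethyl member, the alkene `CC/[CH:2]=[CH:5]/C` has an ethyl group on C2 and again a methyl group on C5. The reaction of the trifluoromethyl member, as drawn, is `CC(C)/[CH:4]=[S+:1]/[O-:7].C/[CH:5]=[CH:2]/C(F)(F)F>>CC(C)[C@H:4]1[S:1][O:7][C@@H:5](C)[C@@H:2]1C(F)(F)F`. Two bonds form, C4-C2 and O7-C5, closing a product ring of five atoms: C4, S1, O7, C5 and C2. C2-C5 drops to a single bond, and C4-S1 drops to a single bond. The one change sits on C2, an atom that gains a bond.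

What would one expect from these structures alone? The forecaster reasoned that the dipole would react best with an alkene whose acceptor orbital was lowered. The forecaster argued that the ethyl alkene would be a poor match for the dipole. The forecaster reasoned that the trifluoromethyl group would pull electron density out of the double bond and lower that orbital. The forecaster expected the trifluoromethyl member to have the lower barrier, and it guessed a size for the gap as well.

Energies are given in electronic energy at ωB97M-V/def2-TZVP//B3LYP-D3(BJ)/def2-SVP in the gas phase, unless something else is named, and a barrier is counted from the separated molecules. On the two barriers, the blind forecast that the trifluoromethyl member would have the lower barrier holds: the barrier in electronic energy above the separated molecules at ωB97M-V/def2-TZVP//B3LYP-D3(BJ)/def2-SVP in the gas phase for the ethyl member, 18.7 kcal/mol, is higher than that for the trifluoromethyl member, 17.6 kcal/mol. Going from the ethyl group to the trifluoromethyl group on C2, the barrier in electronic energy above the separated molecules at ωB97M-V/def2-TZVP//B3LYP-D3(BJ)/def2-SVP in the gas phase of the trifluoromethyl member lies 1.1 kcal/mol below that of the ethyl member. The blind forecast of 2.5 kcal/mol for the gap by which the trifluoromethyl member would lie below the other, both barriers taken in electronic energy above the separated molecules at ωB97M-V/def2-TZVP//B3LYP-D3(BJ)/def2-SVP in the gas phase, came out 1.4 kcal/mol too large, which counts as a hit.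

That leaves the transition states. The group stands on C2. The bond to ask about next is C4-C2, and with it the charge on C4. The bond orders are of Wiberg's kind, in the IAO basis and the charges are IAO charges, at B3LYP-D3(BJ)/def2-SVP. In the calculation, the two members are about the same in the share of its change in bond order that C4-C2 has made and the charge on C4, all at the transition state.

What of C2 itself, the atom that bears the change? At C2, the charge on C2 at the transition state of the trifluoromethyl member, -0.25 e, is more negative than that at the transition state of the ethyl member, -0.15 e. The other alkene carbon needs the same check. At C5, the charge on C5 at the transition state of the ethyl member, -0.04 e, is more negative than that at the transition state of the trifluoromethyl member, -0.01 e. The atom bonding to C5 is O7, and its charge has to be read too. The charge on O7 at the transition state of the ethyl member, -0.74 e, is more negative than that at the transition state of the trifluoromethyl member, -0.71 e.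

How far has O7-C5 come in each member? O7-C5 has covered 34% of the way to its product bond order at the transition state of the trifluoromethyl member, and O7-C5 has covered 29% of the way to its product bond order at the transition state of the ethyl member. How evenly does the trifluoromethyl member build its two new bonds? At the transition state of the trifluoromethyl member, C4-C2 and O7-C5 are about equally far along. And where on the path do the transition states stand? The transition state is early in both members.

Where does the step end? The reaction energy in electronic energy between the separate, relaxed molecules of the two sides at ωB97M-V/def2-TZVP//B3LYP-D3(BJ)/def2-SVP in the gas phase for the trifluoromethyl member, -39.1 kcal/mol, is lower than that for the ethyl member, -36.3 kcal/mol. One question remains: what do the barriers look like at the level of the geometries? The barrier in electronic energy above the separated molecules at B3LYP-D3(BJ)/def2-SVP in the gas phase for the trifluoromethyl member, 5.8 kcal/mol, is lower than that for the ethyl member, 8.1 kcal/mol.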